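Start with what is drawn. The diazo compound `COC(=O)[CH:6]=[N+:5]=[N-:8]` has a methyl ester group and one hydrogen on its carbon end, C6; N5 stands in the middle and N8 is the nitrogen end. The alkyne `Fc1c(F)c(F)c(C[C:7]#[CH:4])c(F)c1F` has a hydrogen on C4 and a pentafluorobenzyl group on C7. Each partner offers two different ends, and these can pair up in two ways.

In the substituted carbon at carbon path, `COC(=O)[CH:6]=[N+:5]=[N-:8].Fc1c(F)c(F)c(C[C:7]#[CH:4])c(F)c1F>>COC(=O)[C@@H:6]1[N:5]=[N:8][CH:4]=[C:7]1Cc1c(F)c(F)c(F)c(F)c1F`, C6-C7 and N8-C4 form. In the substituted carbon at nitrogen path, `COC(=O)[CH:6]=[N+:5]=[N-:8].Fc1c(F)c(F)c(C[C:7]#[CH:4])c(F)c1F>>COC(=O)[C@H:6]1[N:5]=[N:8][C:7](Cc2c(F)c(F)c(F)c(F)c2F)=[CH:4]1`, C6-C4 and N8-C7 form. The names tell where C7, the alkyne carbon with the benzyl group, ends up: on carbon C6 or on nitrogen N8. Either way two new bonds close a five-membered ring, C6-N5 drops to a single bond, C4-C7 drops from a triple to a double bond, and the ester group stays on C6.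

From the structures alone, the forecaster reasoned that C6 would be the nucleophilic end of the diazo partner. It reasoned that the empty orbital of the alkyne would have its larger lobe on C4. The strongest pairing should then be C6 with C4. The forecaster thought that the other pairing would bring two substituted ends together at C6-C7. In that pairing the benzyl arm should sit next to the ester group. The forecaster expected that the substituted carbon at nitrogen path would have the lower barrier. It also guessed a size for the gap between the two barriers.

The setting, unless another is named: electronic energy, ωB97M-V/def2-TZVP//B3LYP-D3(BJ)/def2-SVP, the gas phase, with a barrier measured from the separated molecules. As to the two barriers, the blind forecast that the substituted carbon at nitrogen path would have the lower barrier holds: the barrier in electronic energy above the separated molecules at ωB97M-V/def2-TZVP//B3LYP-D3(BJ)/def2-SVP in the gas phase on the substituted carbon at carbon path, 18.8 kcal/mol, is higher than that on the substituted carbon at nitrogen path, 17.6 kcal/mol. The blind forecast of 2.5 kcal/mol for the gap by which the substituted carbon at nitrogen path would lie below the other, both barriers taken in electronic energy above the separated molecules at ωB97M-V/def2-TZVP//B3LYP-D3(BJ)/def2-SVP in the gas phase, came out 1.3 kcal/mol too large, which counts as a hit. The substituted carbon at nitrogen path is favoured over the substituted carbon at carbon path, of the paths computed, and the barrier in electronic energy above the separated molecules at ωB97M-V/def2-TZVP//B3LYP-D3(BJ)/def2-SVP in the gas phase of the substituted carbon at carbon path lies 1.2 kcal/mol above that of the substituted carbon at nitrogen path.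

Next, look at each transition state. In both, the reacting atoms form a ring of five atoms and the ester group is s-trans. For what follows, the bond orders are of Wiberg's kind, in the IAO basis and the charges are IAO charges, at B3LYP-D3(BJ)/def2-SVP. The transition state is early in both paths. Take the new bonds of the carbon-to-carbon pairing: C6-C7 has covered 30% of the way to its product bond order at the transition state of the substituted carbon at carbon path, and N8-C4 has covered 29% of the way to its product bond order. C6-C7 and N8-C4 are about equally far along at the transition state of the substituted carbon at carbon path. Turning to the new bonds of the other pairing, C6-C4 has covered 32% of the way to its product bond order at the transition state of the substituted carbon at nitrogen path, and N8-C7 has covered 26% of the way to its product bond order.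

What about the charge on the two ends of the diazo unit? The charge on C6 at the transition state of the substituted carbon at nitrogen path, -0.16 e, is more positive than that at the transition state of the substituted carbon at carbon path, -0.19 e, and the charge on N8 at the transition state of the substituted carbon at carbon path, -0.04 e, is more positive than that at the transition state of the substituted carbon at nitrogen path, -0.08 e.

The ring products come next: the reaction energy in electronic energy between the separate, relaxed molecules of the two sides at ωB97M-V/def2-TZVP//B3LYP-D3(BJ)/def2-SVP in the gas phase on the substituted carbon at nitrogen path, -49.5 kcal/mol, and that on the substituted carbon at carbon path, -50.5 kcal/mol, are about the same. The two barriers can also be set side by side in a second form: the barrier in electronic energy above the separated molecules at B3LYP-D3(BJ)/def2-SVP in the gas phase on the substituted carbon at nitrogen path, 11.9 kcal/mol, and that on the substituted carbon at carbon path, 12.1 kcal/mol, are about the same.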